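Notes to self on the allyl azide plus enamine cycloaddition. Start from the drawings. The azide is `C=CC[N:1]=[N+:5]=[N-:2]`: N1 carries the allyl methylene group, N5 is the central nitrogen with the formal positive charge, and N2 is the terminal nitrogen with the formal negative charge. The partner is `CN(C)[CH:6]=[CH2:8]`: C6 carries the dimethylamino group and one hydrogen, while C8 is a plain methylene end. The allyl double bond of the azide appears unchanged in the product, so it is a spectator.

The product is `C=CC[N:1]1[N:5]=[N:2][CH2:8][C@H:6]1N(C)C`, a five-membered ring. Reading round it: N1, N5, N2, C8, C6 and back to N1. Two bonds have to be made. N1-C6 forms, joining the substituted nitrogen to the carbon that bears the amino group. N2-C8 forms, joining the terminal nitrogen to the methylene end. Inside the old alkene, C6-C8 drops to a single bond, and inside the old azide, so does N1-N5. C6 ends up as a stereocentre with four different neighbours. At the saddle point the reacting atoms form a ring of five atoms.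

Questions to carry along the path. Do the two new bonds change at the same pace, or one after the other? Where in the stretch of bond changes does the top of the hill lie? How high is it?

Conventions, so I do not trip over them later: bond orders are Wiberg bond orders in the IAO basis. For the energies, the level is B3LYP-D3(BJ)/def2-SVP in the gas phase and the energies are given in electronic energy, unless something else is named; a barrier is counted from the complex of the two partners.

Now walk from the reactant end. The thing to look at on the way up is the pair of gaps between the two molecules, one at each end of the azide. The calculation finds that at 26% of the stretch of the path in which the bonds change the electronic energy at B3LYP-D3(BJ)/def2-SVP in the gas phase is 12.4 kcal/mol above the complex of the two partners, with N1-C6 at 2.52 Å (bond order 0.12), N2-C8 at 2.12 Å (0.33).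

Next question is where the top is. In the computed path, the transition state lies at 35% of the stretch of the path in which the bonds change. The height there is a barrier in electronic energy above the complex of the two partners at B3LYP-D3(BJ)/def2-SVP in the gas phase that comes to 13.2 kcal/mol. Single points on the same geometries yield a barrier in electronic energy above the complex of the two partners at ωB97M-V/def2-TZVP//B3LYP-D3(BJ)/def2-SVP in the gas phase that comes to 18.4 kcal/mol.

Past the top, keep watching the same two contacts, and check what is left to do at the carbon bearing the amino group. On the product side, at 75% of the stretch of the path in which the bonds change the electronic energy at B3LYP-D3(BJ)/def2-SVP in the gas phase is 1.7 kcal/mol above the complex of the two partners, with N1-C6 at 1.99 Å (bond order 0.52), N2-C8 at 1.51 Å (0.95).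

That leaves the question of sequence for the two ring-closing bonds. Over the whole stretch, along the path N2-C8 changes before N1-C6.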